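At the reactant end of the path, before any bond has started to change, two separate molecules stand on the left of this scheme: `CC(=O)[C:9]#[N+:2][O-:6].CS[C:4]#[CH:8]>>CS[c:4]1[o:6][n:2][c:9](C(C)=O)[cH:8]1`. The step drawn here, read from left to right, is a 1,3-dipolar cycloaddition of a nitrile oxide to an alkyne.

The nitrile oxide is `CC(=O)[C:9]#[N+:2][O-:6]`. Its reacting chain runs C9, N2, O6: C9 is joined to N2 by a triple bond, N2 bears the formal positive charge, and O6, at the end of the chain, bears the formal negative charge. C9 carries an acetyl group, attached through its carbonyl carbon, so a carbonyl group stands directly next to a reacting atom. The alkyne is `CS[C:4]#[CH:8]`. The two ends of its triple bond C8-C4 are unlike: C4 carries a methylthio group, attached through sulfur, and C8 carries a hydrogen.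

Two bonds form. C9-C8 forms between the carbon of the nitrile oxide and the hydrogen-bearing end of the alkyne. O6-C4 forms between the oxygen of the nitrile oxide and the sulfur-bearing end of the alkyne. Two of the bonds already present are drawn differently in the product. C9-N2 drops to a double bond, and C8-C4 drops to a double bond as well. N2-O6 is drawn as a single bond at both ends of the path, and the formal charges on N2 and O6 are absent from the product.

The product is `CS[c:4]1[o:6][n:2][c:9](C(C)=O)[cH:8]1`. It holds a five-membered ring of C4, O6, N2, C9 and C8, in which O6 and N2 are neighbours. The methylthio group stands on C4, next to the ring oxygen O6. The acetyl group stands on C9, next to the ring nitrogen N2. C8 lies between C9 and C4 and keeps its hydrogen. Neither substituent appears among the bonds that change: the carbon-sulfur bond at C4 and the carbon-carbon bond from C9 to the acetyl group are single bonds in both drawings. Between the two ends of the path, at the saddle point, the reacting atoms form a ring of five atoms.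

Energies are electronic, at B3LYP-D3(BJ)/def2-SVP in the gas phase, counted from the complex of the two partners; how far a bond has come means the share made of its change in Wiberg bond order between the path's two ends. This step's barrier is 8.6 kcal/mol and its reaction energy -77.2 kcal/mol. At the saddle point C9-C8 measures 2.06 Å (bond order 0.32) and O6-C4 measures 3.41 Å (bond order 0.09). At the saddle point the two forming bonds have come 16% of their way on the mean; its class, 118 steps computed alike, has a median of 18%, with eight of ten from 16% to 20%: this step lies at the lower edge of that span, within a point of its end. These steps split at their median reaction energy, -76.2 kcal/mol: the more downhill half has its saddle points at a median of 17%, the other half at 19%: in this class the bonds have come less far at the saddle points of the more downhill steps; this step is of the more downhill half. Three classes, computed alike and ordered by their median reaction energies, each with that median and, behind it, the median of how far the bonds have come at its saddle points: this step's own class, 118 steps: -76.2 kcal/mol, 18%; 53 steps of the kind a [2+2] cycloaddition of a ketene with an alkene to a cyclobutanone: -28.4 kcal/mol, 41%; 67 steps of the kind a [1,7]-sigmatropic hydrogen shift: -3.7 kcal/mol, 49%. Within 2 points of the median of this step's class: there lie eight of ten or more of its steps, and so much a next step of the class has to allow for; less far the more downhill that next step is.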